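`CC/[CH:3]=[N+:4](/C)[O-:6].CN(C)[C:1]#[N:8]`

Five atoms make up the ring in which the bonds change: C3, N4 and O6 of the nitrone, C1 and N8 of the cyano group. The reaction as drawn is `CC/[CH:3]=[N+:4](/C)[O-:6].CN(C)[C:1]#[N:8]>>CC[C@@H:3]1[N:4](C)[O:6][C:1](N(C)C)=[N:8]1`. As drawn, from left to right, this step is a 1,3-dipolar cycloaddition of a nitrone to a cyano group.

Going round the ring, C3 is bonded to N4, N4 to O6, and C1 to N8. Two gaps remain, one between O6 and C1 and one between N8 and C3, and these are the two places where new bonds form. C3 carries an ethyl group and a hydrogen, N4 carries a methyl group and a formal positive charge, O6 carries a formal negative charge, and C1 carries a dimethylamino group. In the product, C3-N4 drops to a single bond, and N8-C1, drawn triple in the reactant, is drawn double. The formal charges on N4 and O6 are gone on the product side, and C3 has four different neighbours there: the ethyl group, the hydrogen, N4 and N8.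

Two pairs of atoms are the ones to follow along the path: C3 with N8, and O6 with C1. Energies are given in electronic energy at B3LYP-D3(BJ)/def2-SVP in the gas phase and a barrier is counted from the complex of the two partners, unless something else is named. Likewise, bond orders are Wiberg bond orders in the IAO basis. On the way up, how far apart do C3 and N8 stand, and O6 and C1? Once 26% of the stretch of the path in which the bonds change lies behind, the electronic energy at B3LYP-D3(BJ)/def2-SVP in the gas phase has come to 12.7 kcal/mol above the complex of the two partners; C3-N8 measures 2.35 Å (bond order 0.12), O6-C1 measures 2.28 Å (0.14).

Where does the transition state lie? The transition state is reached at 50% of the stretch of the path in which the bonds change.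

How high does the transition state stand? The calculation arrives at a barrier that comes to 16.9 kcal/mol above the complex of the two partners, in electronic energy at B3LYP-D3(BJ)/def2-SVP in the gas phase. Beside it stands a barrier that comes to 18.5 kcal/mol above the complex of the two partners, in electronic energy at ωB97M-V/def2-TZVP//B3LYP-D3(BJ)/def2-SVP in the gas phase.

The two forming bonds are C3-N8 and O6-C1. How far have they come at the transition state? Early or late is judged here by the bond orders: on average the two forming bonds have come 34% of their way at the transition state (early under 40%, late over 60%), which makes it early; the place on the way, in per cent of the stretch, is a second measure. Along the path the bonds change in one stage.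

Then the lengths of C3-N8 and O6-C1 are the thing to read once more. What do they measure near the close of the stretch? Once 96% of the stretch of the path in which the bonds change lies behind, the electronic energy at B3LYP-D3(BJ)/def2-SVP in the gas phase has come to 15.5 kcal/mol below the complex of the two partners; C3-N8 measures 1.52 Å (bond order 0.95), O6-C1 measures 1.47 Å (0.92). From the point at 96% of that stretch the energy has 9.7 kcal/mol yet to fall to the minimum at the product end of the path. The step comes with a -25.2 kcal/mol reaction energy between the minima at the two ends of the path, in electronic energy at B3LYP-D3(BJ)/def2-SVP in the gas phase.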